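Notes on this step. On seeing the two structures, the forecaster thought of one ketene working through its alpha carbon and the other through its central carbonyl carbon.

The step drawn here, read from left to right, is a [2+2] cycloaddition of two ketenes to a cyclobutane-1,3-dione.

Partner A is `O=[C:8]=[CH:7]Cl`, which bears C7 and C8, and partner B is `CC[C:3](C)=[C:5]=O`, which bears C3 and C5.

Reading the drawing: C8-C3 and C7-C5 are the two bonds that form. Each joins an alpha carbon of one molecule to the carbonyl carbon of the other. The four-membered ring of the product holds C3, C8, C7 and C5, with C8 and C5 as its two carbonyl carbons, chlorine on C7, and a methyl and an ethyl group on C3.

The forecaster reasoned that the two alkyl groups would push electron density into C3 and make it the better nucleophile. It reasoned that chlorine would pull on C8 and make that carbonyl carbon the better electrophile. The forecaster expected C8-C3 to run ahead as a stretched single bond at the transition state. The forecaster expected C7-C5 to lag, since it would pair the chlorine-deactivated C7 with the less electrophilic C5. With one bond largely formed and the other only begun, the transition state should sit central between reactants and product. The forecaster judged the electronic cost of twisting the two cumulenes to be moderate. It expected the entropy lost in bringing two molecules together to be the large item in the free-energy barrier.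

Now the optimised saddle point, which has a single imaginary frequency of 369i cm-1. Along the reaction coordinate, the path runs in one stage.

Start with the lengths, taking C7-C5 on its own. The computed structure has C7-C5 at 1.86 Å at the transition state.

The forecast of 2.45 Å for C7-C5 came out 0.59 Å too long.

The other new bond comes next, with C8-C3 at 2.87 Å.

The forecast of 1.90 Å for C8-C3 came out 0.97 Å too short.

For scale, the finished ring has C7-C5 at 1.55 Å at the product end of the path and C8-C3 at 1.54 Å.

How far has each bond come? Bond orders are Wiberg bond orders in the IAO basis and charges are IAO charges, at B3LYP-D3(BJ)/def2-SVP. The saddle point carries a C7-C5 bond order of 0.48 at the transition state and a C8-C3 bond order of 0.11. The two carbon-carbon bonds drawn double in the ketenes carry a C7-C8 bond order of 1.32 and a C3-C5 bond order of 1.48. C7-C5 stands at 53% of its change in bond order, and C8-C3 stands at 12% of its change in bond order. On average the two forming bonds stand at 32% of their change in bond order, and the step has a synchronicity of 0.36 at the transition state.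

The blind forecast that the transition state would be central does not hold: the transition state is early.

Then the motion itself: C7-C5 makes up 89% of the stretching of the two forming bonds in the imaginary mode, and C8-C3 makes up 11% of the stretching of the two forming bonds in the imaginary mode.

Next, the electrons. Partner A has given up 0.25 e of charge at the transition state, and partner B has taken up 0.25 e of charge at the transition state. The path takes C7 from a charge of -0.37 e on C7 at the reactant end of the path to a charge of -0.26 e on C7 at the transition state. It takes C5 from a charge of 0.40 e on C5 at the reactant end of the path to a charge of 0.30 e on C5 at the transition state. On the frontier orbitals, the gap from the HOMO of partner A to the LUMO of partner B at B3LYP-D3(BJ)/def2-SVP, 5.8 eV, is larger than the gap from the HOMO of partner B to the LUMO of partner A at B3LYP-D3(BJ)/def2-SVP, 3.7 eV.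

Last come the energies. Energies are given in free energy (harmonic, 1 M) at ωB97M-V/def2-TZVP//B3LYP-D3(BJ)/def2-SVP in the gas phase, unless something else is named, and a barrier is counted from the separated molecules. Across the whole step, the calculation has a -20.4 kcal/mol reaction energy in free energy (harmonic, 1 M) between the separate, relaxed molecules of the two sides at ωB97M-V/def2-TZVP//B3LYP-D3(BJ)/def2-SVP in the gas phase.

Now split the saddle point into its two distorted partners: the 6.0 kcal/mol of electronic energy to distort partner A, the 24.0 kcal/mol of electronic energy to distort partner B and the electronic interaction energy of -13.2 kcal/mol between them add up to the barrier of 16.8 kcal/mol in electronic energy above the separated molecules at B3LYP-D3(BJ)/def2-SVP in the gas phase.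

The climb that counts for these notes is a barrier in free energy (harmonic, 1 M) above the separated molecules at ωB97M-V/def2-TZVP//B3LYP-D3(BJ)/def2-SVP in the gas phase that comes to 33.3 kcal/mol.

The blind forecast of 30.0 kcal/mol for the barrier in free energy (harmonic, 1 M) above the separated molecules at ωB97M-V/def2-TZVP//B3LYP-D3(BJ)/def2-SVP in the gas phase came out 3.3 kcal/mol too low.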